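`C[C@@H:9]1[CH:4]=[C:5](c2cccc([N+](=O)[O-])c2)[CH2:7][N:8]=[N:6]1`

C9 carries a methyl group and one hydrogen, C5 carries a phenyl ring with a nitro group meta to the point of attachment, and C7 is a plain methylene between C5 and N8: `C[C@@H:9]1[CH:4]=[C:5](c2cccc([N+](=O)[O-])c2)[CH2:7][N:8]=[N:6]1>>C/[CH:9]=[CH:4]/[C:5](c1cccc([N+](=O)[O-])c1)=[CH2:7].[N:8]#[N:6]`. As drawn, from left to right, this step is a retro-Diels-Alder loss of dinitrogen from a 3,6-dihydropyridazine to a diene.

The reactant is one six-membered ring, and its atoms run in the order C9, C4, C5, C7, N8, N6. It holds two double bonds in the ring: C4-C5 between two carbons and N8-N6 between the two nitrogens. Those nitrogens stand side by side and bear no hydrogen. Each is tied to one carbon: N6 to C9 and N8 to C7. Of these two carbons, C9 bears the methyl group and is the one stereocentre in the molecule, while C7 bears two hydrogens. C4, the ring neighbour of C9, bears one hydrogen, and C5 bears the aryl group and no hydrogen. The nitro group stands on the aryl ring, away from the six ring atoms, and none of its bonds appears among those that change.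

Two bonds break: C9-N6 and C7-N8. The remaining changes are changes of order along the same six atoms. C9-C4 rises to a double bond. C5-C7 rises to a double bond. C4-C5 drops to a single bond. N8-N6 rises to a triple bond.

The six-membered ring is gone, and two molecules stand on the right: dinitrogen, `N#N`, and the open-chain diene `[CH2:7]=[C:5](/[CH:4]=[CH:9]/C)c1cccc([N+](=O)[O-])c1`. In the diene, C7 is a terminal methylene, and C9 is drawn trans across its new double bond, with the methyl group opposite C5.

B3LYP-D3(BJ)/def2-SVP, gas phase, for energies, geometries and harmonic frequencies alike; in this class one molecule passes through the saddle point, and both barriers count from the reactant at its lowest located minimum. The energy that vibrations keep at absolute zero, the zero-point energy, differs between starting point and saddle point: that difference is added. In electronic energy 8.7 kcal/mol, with zero-point energy 6.9 kcal/mol: this reaction's correction comes to -1.8 kcal/mol. 337 reactions counted for the class: a median correction of -1.8 kcal/mol, four in five between -2.0 kcal/mol and -1.6 kcal/mol. A margin of 0.2 kcal/mol around the electronic barrier less 1.8 kcal/mol took in at least four in five of these reactions: keep it for a further reaction. Here: 8.7 kcal/mol less 1.8 kcal/mol leaves 6.9 kcal/mol, against 6.9 kcal/mol computed: 0.0 kcal/mol apart, inside the margin.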